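`CC(=O)[CH:1]=[N+:3]=[N-:6].CCC[C:2]#[N:4]>>CCC[C:2]1=[N:4][N:6]=[N:3][C@H:1]1C(C)=O`

`C[CH:1]=[N+:3]=[N-:6].CCC[C:2]#[N:4]>>CCC[C:2]1=[N:4][N:6]=[N:3][C@@H:1]1C`

Each of the two reactions drawn here, read from left to right, is a 1,3-dipolar cycloaddition of a diazo compound to a cyano group.

The single change between the two structures is the group on C1: the acetyl member carries an acetyl group there, the methyl member a methyl group. The diazo compound is diazoacetone in the acetyl member and diazoethane in the methyl member; the partner in both is butanenitrile, whose cyano carbon C2 bears a propyl chain and is triply bonded to N4. In each diazo compound C1 holds one hydrogen and is double-bonded to N3, which carries a positive formal charge and is joined to the end nitrogen N6, with a negative formal charge. The bond changes are the same in both members. C1-C2 forms and N6-N4 forms, and no bond breaks. In the same step C1-N3 drops to a single bond, and C2-N4 drops to a double bond. C1 is an atom that gains a bond, and the changed group stands directly on it. Each product is a five-membered ring of C1, C2, N4, N6 and N3, with two carbons, three nitrogens and no formal charges. In the ring C1 holds one hydrogen and the acetyl group in the acetyl member, the methyl group in the methyl member; C2 holds the propyl chain.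

The kind of energy and the medium stay the same throughout: electronic energy, in the gas phase; a gap is called only where it is larger than 1.0 kcal/mol; either member's barrier starts from the separated molecules; the energies at both levels rest on the geometries optimised at B3LYP-D3(BJ)/def2-SVP. The acetyl member comes to a barrier of 28.4 kcal/mol at M06-2X/def2-TZVP, the methyl member to one of 22.9 kcal/mol, a gap of 5.5 kcal/mol with the methyl member as the lower. At ωB97M-V/def2-TZVP the calculation gives 25.6 kcal/mol for the acetyl member and 20.8 kcal/mol for the methyl member; the gap is 4.8 kcal/mol, and the lower barrier is the methyl member's. Between M06-2X/def2-TZVP and ωB97M-V/def2-TZVP the two barriers move by -2.8 kcal/mol (the acetyl member) and -2.1 kcal/mol (the methyl member); the methyl member's barrier less the acetyl member's makes a gap of -5.5 kcal/mol before the change and of -4.8 kcal/mol after, a move of 0.7 kcal/mol. Over 47 counted pairs, made of 39 reactions of this class, the sizes of the moves have these medians: 1.3 kcal/mol for a barrier, 0.4 kcal/mol for a gap; for eight of ten gaps the move is 1.2 kcal/mol or less; of the 37 pairs whose gap is called at M06-2X/def2-TZVP, the order is kept at ωB97M-V/def2-TZVP by 35, turned round by none and too close to call for 2; this pair is among those counted. When a further pair of the class is taken up, the gap at ωB97M-V/def2-TZVP is usually found within 1.2 kcal/mol of the gap at M06-2X/def2-TZVP; a barrier by itself moves by 1.3 kcal/mol in the median, at least twice as far as a gap (0.4 kcal/mol); none of these numbers says how accurate either level is. Here the gap moves by 0.7 kcal/mol and so lies within the 1.2 kcal/mol that eight of ten keep; the order of the two holds, with the methyl member the lower at M06-2X/def2-TZVP as at ωB97M-V/def2-TZVP.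

How often such an estimate holds was counted on some computed cases of the class; for further cases it may hold less often.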